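The forecaster thought the ring in `CC[C@:7]1(C(F)(F)F)[CH2:2][C:9](=O)[O:5]1>>CC[C:7](C(F)(F)F)=[CH2:2].O=[C:9]=[O:5]` should come apart in one event and expel carbon dioxide. As drawn, from left to right, this step is a loss of carbon dioxide from a beta-lactone ([2+2] cycloreversion to an alkene).

Start with the drawing, as anyone at the bench would. The lactone ring has four atoms. They are C7, C2, C9 and O5, in that order around the ring. C7 is the fully substituted carbon: it bears an ethyl group and a trifluoromethyl group, and it is bonded to C2 and O5. C2 is a plain methylene. C9 is the carbonyl carbon, joined to C2 and O5. Two bonds break, C2-C9 and C7-O5. C2-C7 rises to a double bond. O5-C9 rises to a double bond as well, and it ends up in carbon dioxide.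

The forecaster reasoned that the carbon-oxygen bond would be the weaker and more polarized of the two breaking bonds. It expected that bond to lead the way. It reasoned that positive charge would build on C7 as C7-O5 stretched. The forecaster reasoned that the ethyl group on C7 would support that charge and that the trifluoromethyl group on the same carbon would oppose it. It concluded that the two groups would partly cancel. The forecaster reasoned that the four-membered ring would pay back its energy only once both bonds were well stretched. It judged the barrier from that balance of effects. For the geometry, the forecaster expected C7-O5 to be considerably elongated and C2-C9 to be stretched less. It pictured both ring bonds as partly broken and the new double bonds as partly formed. It concluded that the transition state would be central.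

The calculation comes next, and the height of the climb is the first question. For all that comes here, barriers are counted from the reactant at its lowest located minimum; unless something else is named they are given in electronic energy, in the gas phase, at PBE0-D3(BJ)/def2-TZVP//B3LYP-D3(BJ)/def2-SVP. The calculation gives a barrier of 42.0 kcal/mol in electronic energy above the reactant at its lowest located minimum at PBE0-D3(BJ)/def2-TZVP//B3LYP-D3(BJ)/def2-SVP in the gas phase. The blind forecast of 43.0 kcal/mol for the barrier in electronic energy above the reactant at its lowest located minimum at PBE0-D3(BJ)/def2-TZVP//B3LYP-D3(BJ)/def2-SVP in the gas phase was 1.0 kcal/mol too high, which counts as a hit. Over the whole step the computed energies come to a -6.7 kcal/mol reaction energy in electronic energy between the separate, relaxed molecules of the two sides at PBE0-D3(BJ)/def2-TZVP//B3LYP-D3(BJ)/def2-SVP in the gas phase.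

What does the motion at the top of the path look like? The computed structure there has a single imaginary frequency of 831i cm-1. Of the stretching of the two breaking bonds in the imaginary mode, C2-C9 makes up 72%.

Now the two ring bonds, one at a time. For the carbon-carbon ring bond, the path runs from C2-C9 at 1.53 Å at the reactant end of the path to C2-C9 at 1.80 Å at the transition state. The forecast of 1.95 Å for C2-C9 was 0.15 Å too long, which counts as a hit. The ring bond to oxygen goes from C7-O5 at 1.46 Å at the reactant end of the path to C7-O5 at 2.13 Å at the transition state. The forecast of 2.15 Å for C7-O5 was 0.02 Å too long, which counts as a hit.

Lengths are one measure, and bond orders are the other. For that second measure, bond orders are Wiberg bond orders in the IAO basis and charges are IAO charges, at B3LYP-D3(BJ)/def2-SVP. The two breaking bonds come out with a bond order of 0.53 for C2-C9 at the transition state and a bond order of 0.20 for C7-O5. On the other two ring bonds the calculation has a bond order of 1.27 for C2-C7 and a bond order of 1.47 for O5-C9.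

How far have the bonds come at the top of the path? C2-C9 stands at 44% of its change in bond order, and C7-O5 stands at 78% of its change in bond order. C7-O5 is further along than C2-C9 at the transition state. On average the two breaking bonds stand at 61% of their change in bond order at the transition state. The calculation also assigns the step a synchronicity of 0.72 at the transition state. The blind forecast that the transition state would be central does not hold: the saddle point is late.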